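In `CC(=O)[N-:9][N+:7](C)=[CH2:1].CO[CH:6]=[CH2:3]>>CO[C@@H:6]1[CH2:1][N:7](C)[N:9](C(C)=O)[CH2:3]1` the acetyl group sits on N9, the atom with the formal negative charge. Next to it stands N7, which bears a methyl group and the formal positive charge, and a double bond joins N7 to C1, a methylene carbon with no substituent. The chain C1, N7, N9 is thus an azomethine imine, with C1 and N9 as its two ends. The other partner, methyl vinyl ether, has its methoxy group on C6, which also bears one hydrogen; the double bond of this partner runs from C6 to the terminal methylene carbon C3. Three atoms from one partner and two from the other can close a ring of five atoms.

The product as drawn says which end meets which: C1 is bound to C6, the carbon with the methoxy group, and N9 is bound to C3. C1-C6 forms and N9-C3 forms, so two bonds form in this step. C1-N7 drops to a single bond, and C6-C3 drops to a single bond. The two nitrogen atoms stay joined to each other, and each ends with three single bonds, so no formal charge remains in the product. Its ring runs C6, C1, N7, N9, C3 and back to C6: C1 is a ring methylene group between C6 and N7, and C3 is a ring methylene group between C6 and N9. The methyl group stays on N7, the acetyl group stays on N9, and the methoxy group stays on C6, now a stereocentre. The transition state of this step has the endo shape. How high does that saddle point stand?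

Energies are electronic, at B3LYP-D3(BJ)/def2-SVP; the barrier is counted from the complex of the two partners; each number in a solvent rests on single points at the gas-phase geometries and is set against the gas phase; 0.5 kcal/mol or less counts as about the same. For this cycloaddition the calculation finds a barrier of 12.0 kcal/mol in the gas phase. In acetonitrile the conductor-like model raises the barrier by 1.6 kcal/mol and SMD raises it by 1.2 kcal/mol. In toluene the conductor-like model raises the barrier by 0.9 kcal/mol and SMD raises it by 0.3 kcal/mol: the second counts as about the same as in the gas phase. In the conductor-like model the barrier comes out 0.7 kcal/mol higher in acetonitrile than in toluene. Charges are IAO charges. The labelled atoms as drawn are C1, N7 and N9 of the azomethine imine and C3 and C6 of methyl vinyl ether; C1-C6 and N9-C3 are the new bonds at them, and C1-N7 and C6-C3 each drop to a single bond. At the transition state the labelled atoms bear 0.32 e less charge, signs aside, than at the reactant end of the path. Of every 100 steps computed alike whose labelled atoms bear over 0.10 e less charge, signs aside, at the transition state, acetonitrile in the conductor-like model lowers the barrier in 31, leaves it about the same in 38 and raises it in 31: this step is one of the 31 with the higher barrier; in SMD acetonitrile raises this step's barrier.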